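How high is the barrier of the step `Cl[C:9]([CH:4]=[CH2:6])=[CH2:1].Fc1cccc(C[CH:3]=[O:7])c1>>Fc1cccc(C[C@@H:3]2[CH2:6][CH:4]=[C:9](Cl)[CH2:1][O:7]2)c1` at each available level, and what shift does each level bring against the level of the geometry?

The ring in which the bonds change holds six atoms at the saddle point: C1, C9, C4, C6, C3 and O7, and the transition state is exo. In the diene `[CH2:6]=[CH:4][C:9](=[CH2:1])Cl`, C1 and C6 are the two methylene ends, C9 carries the chlorine and C4 carries a hydrogen. In the heterodienophile `[O:7]=[CH:3]Cc1cccc(F)c1`, C3 and O7 are the two atoms of the aldehyde group, and C3 is joined to a methylene that carries the fluorinated benzene ring. Two bonds form: C6-C3 and C1-O7. C4-C9 rises to a double bond, while C6-C4 and C9-C1 drop to single bonds, and C3-O7 drops to a single bond as well. The chlorine stays on C9, and the product `Fc1cccc(C[C@@H:3]2[CH2:6][CH:4]=[C:9](Cl)[CH2:1][O:7]2)c1` carries a ring of six atoms with O7 in it. The step drawn here, read from left to right, is a hetero-Diels-Alder reaction of a diene with a heterodienophile.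

The saddle point and the minima on both sides were optimised at B3LYP-D3(BJ)/def2-SVP, and each other level is a single point on those structures. The level is B3LYP-D3(BJ)/def2-SVP in the gas phase, the energies are given in electronic energy and a barrier is counted from the separated molecules, unless something else is named. What barrier and what reaction energy belong to the level of the geometry? What do the two other levels give, and how large is each shift?

The calculation gives a barrier of 20.2 kcal/mol above the separated molecules, in electronic energy at B3LYP-D3(BJ)/def2-SVP in the gas phase. For the step as a whole it has a reaction energy that comes to -29.1 kcal/mol between the separate, relaxed molecules of the two sides, in electronic energy at B3LYP-D3(BJ)/def2-SVP in the gas phase.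

The next level keeps the name of the functional and changes the basis set, and the single point there yields a barrier of 24.3 kcal/mol above the separated molecules, in electronic energy at B3LYP-D3(BJ)/def2-TZVP//B3LYP-D3(BJ)/def2-SVP in the gas phase. The two sides of the step stand apart by a reaction energy that comes to -21.7 kcal/mol between the separate, relaxed molecules of the two sides, in electronic energy at B3LYP-D3(BJ)/def2-TZVP//B3LYP-D3(BJ)/def2-SVP in the gas phase. Against the level of the geometry, from B3LYP-D3(BJ)/def2-SVP to B3LYP-D3(BJ)/def2-TZVP//B3LYP-D3(BJ)/def2-SVP the barrier, counted from the separated molecules, rises by 4.1 kcal/mol; both barriers are in electronic energy in the gas phase.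

The remaining level changes both the functional and the basis set. Its single point yields a barrier of 21.9 kcal/mol above the separated molecules, in electronic energy at M06-2X/6-31G(d)//B3LYP-D3(BJ)/def2-SVP in the gas phase. The two sides of the step now stand apart by a reaction energy that comes to -35.5 kcal/mol between the separate, relaxed molecules of the two sides, in electronic energy at M06-2X/6-31G(d)//B3LYP-D3(BJ)/def2-SVP in the gas phase. Measured against the same starting level, from B3LYP-D3(BJ)/def2-SVP to M06-2X/6-31G(d)//B3LYP-D3(BJ)/def2-SVP the barrier, counted from the separated molecules, rises by 1.7 kcal/mol; both barriers are in electronic energy in the gas phase. Outside that comparison, ωB97M-V/def2-TZVP, which benchmarks usually find more accurate, gives this step a barrier of 26.4 kcal/mol and a reaction energy of -29.0 kcal/mol on the same geometries.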